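`C[CH:7]([N:8]=[C:5]=O)[C:9](=O)O`

Begin with the ring of the reacting atoms at the saddle point: four atoms, C5, C7, C9 and N8, in the reaction `C[CH:7]([N:8]=[C:5]=O)[C:9](=O)O>>C[CH:7]1[C:5](=O)[N:8]1[C:9](=O)O`. What changes in this step is this: a carbon-carbon bond forms, a carbon-nitrogen bond forms, a carbon-carbon bond breaks and a carbon-nitrogen double bond becomes a single bond; the class of this step holds steps that start from one molecule, taken from a public data set and computed anew, that share one pattern of such changes with it. The class takes in which changing bonds share an atom and leaves out all else in a structure; in size the members go up to 10 non-hydrogen atoms. What is the starting molecule? It is an open chain with two functional groups on one carbon. C7 carries a methyl group and one hydrogen, and its two remaining bonds run to N8 and to C9. N8 is the nitrogen of an isocyanate group: it is double-bonded to C5, and C5 is in turn double-bonded to an oxygen. C9 is the carbon of a carboxylic acid group, with a carbonyl oxygen and a hydroxyl group. Which bonds change, and between which atoms? Take C9: C7-C9 breaks and C9-N8 forms. Now take C5: C7-C5 forms, and N8-C5 drops to a single bond. What is new in the product? You find a three-membered ring of C7, C5 and N8. In that ring C5 is a carbonyl carbon, N8 bears the carboxylic acid group, and C7 bears the methyl group and the hydrogen. In this class one molecule passes through the saddle point; its barriers here are measured from the minimum at the reactant end of the path, at B3LYP-D3(BJ)/def2-SVP, gas phase, on that level's own geometries and harmonic frequencies. The zero-point energy is the vibrational energy left at absolute zero; the saddle point's share less the starting point's is added to the electronic barrier. A correction of -2.6 kcal/mol leads from this step's barrier of 92.3 kcal/mol in electronic energy to 89.7 kcal/mol with zero-point energy. 99 steps of the class are counted: their median correction is -2.4 kcal/mol, and four of five run from -3.3 kcal/mol to -1.5 kcal/mol; this step's correction lies inside that range. For a further step of the class: its electronic barrier less 2.4 kcal/mol, margin 0.9 kcal/mol: enough in at least four of five counted steps. For this step the median correction gives 89.9 kcal/mol, the computed barrier 89.7 kcal/mol: a gap of 0.2 kcal/mol, inside the margin.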